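`C[C@@H:7]1[CH:3]=[C:2](c2ccccc2)[O:8]1`

On the left stands a small ring of one oxygen and three carbons. C2 carries the phenyl group, C7 carries a methyl group and one hydrogen, and C3, between those two carbons, carries a single hydrogen. O8 is bonded to both C2 and C7. The ring double bond runs between C2 and C3, which puts the phenyl group on the alkene carbon that also holds the oxygen. The methyl group stands on the saturated ring carbon, and that carbon is drawn as a stereocentre.

The step as drawn is `C[C@@H:7]1[CH:3]=[C:2](c2ccccc2)[O:8]1>>C/[CH:7]=[CH:3]/[C:2](c1ccccc1)=[O:8]`.

As drawn, from left to right, this step is a four-electron ring opening of a 2H-oxete.

Going over the two sides bond by bond shows what has to change. O8-C7 breaks. O8-C2 rises to a double bond, so the oxygen ends up as the ketone oxygen on the carbon with the phenyl group. C2-C3 drops to a single bond. C3-C7 rises to a double bond, so the methyl group ends up on the outer carbon of a new alkene, and C7 is a stereocentre no more. On the right, the alkene is drawn trans, with the methyl group and the ketone carbon on opposite sides. The only ring left in the drawing is the phenyl ring. No pair of atoms gets newly joined: one bond breaks and three change their order.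

That leaves some plain questions. How high is the climb from the ring to the open ketone? Is it one run, or does the path go in stages? Where along the way does the transition state lie? And how do the two ends of the path compare?

To read the path we need the yardsticks. The level is B3LYP-D3(BJ)/def2-SVP in the gas phase and the energies are given in electronic energy, unless something else is named; a barrier is counted from the minimum at the reactant end of the path. Also, bond orders are Wiberg bond orders in the IAO basis and charges are IAO charges.

The bond to watch is O8-C7, the one that actually goes. At 1% of the stretch of the path in which the bonds change the electronic energy at B3LYP-D3(BJ)/def2-SVP in the gas phase is 11.5 kcal/mol above the minimum at the reactant end of the path, with O8-C7 at 1.61 Å (bond order 0.85).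

Now turn to the top of the path. The climb comes out as a barrier in electronic energy above the minimum at the reactant end of the path at B3LYP-D3(BJ)/def2-SVP in the gas phase that comes to 23.0 kcal/mol. Beside it stands a barrier in electronic energy above the minimum at the reactant end of the path at ωB97M-V/def2-TZVP//B3LYP-D3(BJ)/def2-SVP in the gas phase that comes to 25.5 kcal/mol.

Is there a resting place on the way up or down? The path runs in one stage.

Next comes the position of the top. The transition state comes at 51% of the stretch of the path in which the bonds change. Judged by how far the bond changes have come, the transition state is central. For the ring bond, O8-C7 reaches half of its change at 54% of the stretch of the path in which the bonds change.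

Now look at the molecule at the transition state itself, with O8-C7 in view. At 51% of the stretch of the path in which the bonds change the electronic energy at B3LYP-D3(BJ)/def2-SVP in the gas phase is 23.0 kcal/mol above the minimum at the reactant end of the path, with O8-C7 at 1.96 Å (bond order 0.52).

The point at 51% of that stretch is not the path's end: its energy stands 49.4 kcal/mol above the minimum at the product end of the path. The step comes with a -26.4 kcal/mol reaction energy in electronic energy between the minima at the two ends of the path at B3LYP-D3(BJ)/def2-SVP in the gas phase.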